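Start with what stays the same: every bond survives this step, and you draw the molecule alike at both ends, `c1cccc2n[c:4]([C:6](=[O:5])[N:7]([CH3:2])[CH2:1][CH2:3]CC)nc(-c3ccccc3)c12`. The carbonyl carbon C6 carries O5, the quinazoline ring at C4, and N7, and the ring bears a phenyl group. N7 in turn holds the methyl carbon C2 and the butyl chain that begins at C1 and runs on through C3. What moves here? The motion is a rotation about the bond from carbon to nitrogen of a tertiary amide. You can read the moving part straight off the drawing: it is C6-N7, the link between the carbonyl carbon and the nitrogen. Where do the numbers come from? OrbMol v2 (a neural network potential) produced geometries and energies.

The forecaster reasoned from the drawing alone. The forecaster saw the lone pair on N7 feeding into the carbonyl, which gave C6-N7 partial double character that rotation had to break, and in the gas phase nothing stabilised the polar planar form. The flanking ring nitrogens made the quinazoline strongly electron-withdrawing, which demanded more donation from N7 and pushed the barrier up a little. Against that, the ring met the nitrogen substituent cis to it and twisted out of the amide plane, helped by repulsion between the ring nitrogens and O5, and the saddle released some of that strain. The forecaster judged that these effects roughly cancelled, leaving an ordinary barrier for a tertiary amide. Start and end differed only by swapping methyl and butyl, and the forecaster took them as almost equal in energy, perhaps with a slight edge for C2 near the ring, while the chain simply folded away. At the saddle, the forecaster pictured N7 pyramidal with its lone pair perpendicular to the carbonyl pi system, and C6-N7 stretched to almost a single bond.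

How far does the molecule have to climb? Gas-phase electronic energy is meant, counted from the first minimum. You face a climb of 16.1 kcal/mol to the saddle point. One initial conformer underlies the barrier. On the barrier the forecaster gave 15.0 kcal/mol, which is 1.1 kcal/mol too low. The potential approximates ωB97M-V in def2-TZVPD. Do the ends differ? The end lies at 0.8 kcal/mol against the start, which counts as level. At the outset C1 stands on the side of O5, and at the finish C2 does.

What does the bond itself do? At the top C6-N7 stands at 1.44 Å; it is 1.35 Å at the outset and 1.35 Å at the finish. On the axis at the saddle point the forecaster named 1.45 Å, which is 0.01 Å too long. And what of the nitrogen? The sum of the three bond angles at N7 reads about 330° at the top, against 360° at the outset and 360° at the finish. What about the carbonyl? At the top C6-O5 reads 1.20 Å; it is 1.22 Å at the outset and 1.22 Å at the finish.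

How do the substituents on N7 travel? The dihedral angle O5-C6-N7-C1 goes from about 5° at the outset to 63° at the top and to about -175° at the finish. The dihedral angle O5-C6-N7-C2 reads -60° at the top, against about -175° at the outset and about 0° at the finish. At the top C1 and C2 straddle the carbonyl plane and lean toward O5. Does the motion stop at these atoms? C1-N7 turns as well on the way. The torsion angle C3-C1-N7-C2 reads -175° at the top, against about -105° at the outset and about -105° at the finish. The group joined through C6-C4 turns as well. Keep one limit in mind when you use these figures. Only one of the two ways over the top was followed.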